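In `O=[S:1]1(=O)[CH2:9][CH:5]=[CH:7][C:8](c2ccoc2)=[CH:2][CH2:6]1>>O=[S:1]=O.c1cc(/[C:8](=[CH:7]/[CH:5]=[CH2:9])[CH:2]=[CH2:6])co1`, two oxygens sit on the sulfur S1, and the methylene carbons C9 and C6 flank it. The ring of the reactant has seven members. C6 is attached to C2, which is doubly bonded to C8, the carbon that carries the furan ring. On the other side, C9 is attached to C5, which is doubly bonded to C7. The step drawn here, read from left to right, is a cheletropic loss of sulfur dioxide from a 2,7-dihydrothiepine 1,1-dioxide to a hexa-1,3,5-triene whose middle double bond is cis along the chain. C9-S1 and C6-S1 break. C9-C5, C7-C8 and C2-C6 rise to double bonds, while C5-C7 and C8-C2 drop to single bonds.

The forecaster reasoned that a loss of this kind from what it mistook for a six-electron ring system (the step involves eight electrons) should pass through a single transition state, and it expected one stage. The forecaster argued that allylic character developing on C6, C2 and C8 would spread onto the furan ring, while the fragment C9, C5, C7 would have no such support. The forecaster concluded that C6-S1 should lead and that C9-S1 should follow within the same stage. The forecaster reasoned that two carbon-sulfur bonds would have to stretch considerably before the triene conjugation could form, and that the barrier should lie below that of a five-membered cyclic sulfone. The forecaster pictured a central transition state because much bond breaking should come before the triene pi system could form.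

For the calculation, energies are given in electronic energy at B3LYP-D3(BJ)/def2-SVP in the gas phase, unless something else is named, and a barrier is counted from the minimum at the reactant end of the path. Likewise, by bond order is meant the Wiberg bond order in the IAO basis. Attention goes to S1 and its two neighbours C9 and C6: in the calculation, 26% into the stretch of the path in which the bonds change, the electronic energy at B3LYP-D3(BJ)/def2-SVP in the gas phase stands at 14.0 kcal/mol above the minimum at the reactant end of the path; C9-S1 is 1.95 Å long (bond order 0.63), C6-S1 is 2.24 Å long (0.45).

Where does the transition state lie? The transition state lies at 52% of the stretch of the path in which the bonds change. The blind forecast that the transition state would be central does not hold: judged by how far the bond changes have come at the transition state, 64% on average (under 40% early, over 60% late), the transition state is late; the per cent of the stretch says where it lies on the way, which is another measure.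

How high is the climb? The calculation puts forward a barrier of 36.7 kcal/mol in electronic energy above the minimum at the reactant end of the path at ωB97M-V/def2-TZVP//B3LYP-D3(BJ)/def2-SVP in the gas phase and, for the path itself, a barrier of 19.2 kcal/mol in electronic energy above the minimum at the reactant end of the path at B3LYP-D3(BJ)/def2-SVP in the gas phase. The blind forecast of 29.0 kcal/mol for the barrier in electronic energy above the minimum at the reactant end of the path at B3LYP-D3(BJ)/def2-SVP in the gas phase lies 9.8 kcal/mol over the calculated value.

Do C6-S1 and C9-S1 change together or one after the other? C6-S1 is half changed at 35% of the stretch of the path in which the bonds change, and C9-S1 is half changed at 50% of that stretch. At the saddle point, C6-S1 is further along than C9-S1 at the transition state. Concerning the sequence, the blind forecast that C6-S1 would change before C9-S1 along the path has the numbers leaning in its favour: they put C6-S1 ahead, though not by enough on every measure for a firm call. As for the shape of the path, the forecast that the path would run in one stage holds: along the path the bonds change in one stage.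

Past the saddle point the atom to watch is still S1: 74% into the stretch of the path in which the bonds change, the electronic energy at B3LYP-D3(BJ)/def2-SVP in the gas phase stands at 17.1 kcal/mol above the minimum at the reactant end of the path; C9-S1 is 2.49 Å long (bond order 0.17), C6-S1 is 2.74 Å long (0.07). At 74% of that stretch the path is not yet at its end: the energy there lies 5.6 kcal/mol above the minimum at the product end of the path. For the whole step the calculation gives an 11.5 kcal/mol reaction energy in electronic energy between the minima at the two ends of the path at B3LYP-D3(BJ)/def2-SVP in the gas phase. With the geometries unchanged, a better level, ωB97M-V/def2-TZVP, gives this step a reaction energy of +22.6 kcal/mol.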